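A: `O=C(c1ccc2c(ccn2C[C@H:3]2CC[CH2:2][N:5]2[C:1]([CH3:4])=[O:6])c1)N1CCC(N2C(=O)OCc3ccccc32)CC1` Start at the far end, with the benzene ring fused to a cyclic carbamate. The carbamate nitrogen is attached to a piperidine ring, and the piperidine nitrogen carries a carbonyl that leads to the benzene part of an indole.

B: The indole nitrogen bears a methylene, and that methylene reaches C3 of a pyrrolidine ring. C3 is bonded to N5, and C2 completes the ring on the other side of N5.

A: N5 carries the acetyl group, made of C1, O6 and the methyl C4. The moving part is C1-N5.

B: The step is a rotation around the bond from carbon to nitrogen of a tertiary amide.

A: Where do the numbers come from?

B: Behind both geometries and energies stands a neural network potential named OrbMol v2.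

A: A forecaster went first, with the structures, the kind of step and a remark on the starting form, and no number.

B: The forecaster read the acetyl group on the pyrrolidine nitrogen as a proline-like amide and reasoned that turning about C1-N5 would break the overlap between the nitrogen lone pair and the carbonyl. That loss set the cost, trimmed somewhat because the gas phase gave the polar starting form no stabilisation, while the pyrrolidine ring and the crowded nitrogen helped the twisted form a little. The saddle, it judged, came once the nitrogen had pyramidalised and its lone pair lay roughly in the carbonyl plane, with C1-N5 lengthening as its partial double-bond character went. At the start it placed the substituted carbon C3 beside the small oxygen O6 and the methyl C4 facing the unbranched methylene C2, and it took this as the less strained arrangement. At the end it saw C4 pressed against the branched C3 and its bulky indolylmethyl arm, though splayed ring angles limited that strain. A weak contact between the carbonyl and the arm changed as well, a minor matter in its view, and it called the end slightly uphill.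

A: What did the calculation find along the axis?

B: At the start C1-N5 is 1.36 Å, at the transition state 1.45 Å, at the end 1.36 Å. For the axis at the transition state the guess, 1.45 Å, equals what was computed.

A: What happens to the other bonds on C1?

B: At the start C1-O6 is 1.22 Å, at the transition state 1.21 Å, at the end 1.22 Å. C1-C4 passes from 1.51 Å through 1.50 Å at the transition state to 1.51 Å.

A: And the atom at the other end of the axis?

B: The total of the bond angles around N5 moves from 357° through about 325° at the transition state to 359°.

A: How does the acetyl group travel around N5?

B: The torsion O6-C1-N5-C2 is about -165° at the start, 56° at the saddle point and about 10° at the end. The torsion angle O6-C1-N5-C3 moves from about -5° through -58° in the transition structure to about 180°. At the transition state C3 and C2 straddle the carbonyl plane and lean toward O6.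

A: Which ring atom keeps company with the oxygen?

B: The side of O6 is held by C3 at the start and by C2 at the end.

A: What standard stands behind the model?

B: OrbMol v2 mimics ωB97M-V in def2-TZVPD.

A: And the energies?

B: Energies are gas-phase electronic energy, counted from the first minimum. The step takes a climb of 20.4 kcal/mol to the saddle point. The barrier rests on one initial conformer. The guess for the barrier, 17.0 kcal/mol, lay 3.4 kcal/mol too low.

A: Where does the step finish?

B: The step ends 3.2 kcal/mol above its start. The same profile gives 17.2 kcal/mol for the reverse step. On end minus start the forecaster named 1.0 kcal/mol, which is 2.2 kcal/mol too low.

A: How much of the turning was mapped?

B: Only one of the two paths over the top was computed.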